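The 3-fluorophenyl member: `CO[C:1]([O:5][CH2:3][C:6](c1cccc(F)c1)=[CH2:2])=[S:4]>>CO[C:1](=[O:5])[S:4][CH2:2][C:6](c1cccc(F)c1)=[CH2:3]`. The tert-butoxy member: `CO[C:1]([O:5][CH2:3][C:6](OC(C)(C)C)=[CH2:2])=[S:4]>>CO[C:1](=[O:5])[S:4][CH2:2][C:6](OC(C)(C)C)=[CH2:3]`. One class holds both reactions shown: taken from left to right as drawn, either one is a [3,3] rearrangement of an O-allylic thiono compound to the S-allylic thiolo compound, drawn as one step.

The one change between the two structures stands on C6: the 3-fluorophenyl member carries a 3-fluorophenyl group there, the tert-butoxy member a tert-butoxy group. The aryl ring is joined to C6 through a ring carbon, with its fluorine at the meta position to that carbon; the tert-butoxy group is joined to C6 through its own oxygen atom, which is a different atom from O5. On the left-hand side of each reaction, C1 carries a methoxy group, a double bond to S4 and a single bond to O5; O5 is joined to the methylene carbon C3, C3 to C6, and C6 by a double bond to the terminal methylene carbon C2. The right-hand side holds an isomer of the left-hand side, with the carbon chain bound to S4 through C2. For both members, S4-C2 is a new bond on the right-hand side and the O5-C3 bond is lost. C1-O5 rises to a double bond and S4-C1 drops to a single bond; C3-C6 rises to a double bond and C6-C2 drops to a single bond. On each side the changed group sits directly on C6, an atom whose bonds change, with C2 and C3 as its neighbours in the chain.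

For both members the reaction energy is taken between the reactant and the product, each at its lowest located minimum, right-hand side less left-hand side; lower means further towards the negative; at 1.0 kcal/mol or less apart, two reaction energies are too close to call; structures are not part of the comparison: reactants and products are those optimised at B3LYP-D3(BJ)/def2-SVP for both levels; the reaction energies compared are electronic ones, for the gas phase. The 3-fluorophenyl member has a reaction energy of -15.1 kcal/mol at B3LYP-D3(BJ)/def2-SVP, the tert-butoxy member one of -17.0 kcal/mol; the difference comes to 1.9 kcal/mol, and the lower value belongs to the tert-butoxy member. The reaction energies at B3LYP-D3(BJ)/def2-TZVP are -17.7 kcal/mol (the 3-fluorophenyl member) and -19.7 kcal/mol (the tert-butoxy member); the tert-butoxy member's reaction energy is the lower of the two, by 2.0 kcal/mol. On paper, the tert-butoxy member's reaction forwards and the 3-fluorophenyl member's backwards add up to an exchange, whose energy is the tert-butoxy member's reaction energy less the 3-fluorophenyl member's. Putting B3LYP-D3(BJ)/def2-TZVP in place of B3LYP-D3(BJ)/def2-SVP shifts the 3-fluorophenyl member's reaction energy by -2.6 kcal/mol and the tert-butoxy member's by -2.7 kcal/mol; that takes the difference from -1.9 kcal/mol to -2.0 kcal/mol: a change of 0.1 kcal/mol. In this class, where 143 pairs of 121 reactions are counted, a pair's difference changes by a median of 0.4 kcal/mol, against 2.5 kcal/mol for a reaction energy alone, both as sizes; in eight pairs out of ten the change is 0.7 kcal/mol or less; 64 pairs can be ranked at B3LYP-D3(BJ)/def2-SVP, and at B3LYP-D3(BJ)/def2-TZVP the ranking is unchanged in 52, reversed in none and lost, as too close, in 12; that count includes this pair. Looking ahead to the next pair of this class, the difference at B3LYP-D3(BJ)/def2-SVP is kept as the estimate at B3LYP-D3(BJ)/def2-TZVP, with 0.7 kcal/mol either way covering eight cases out of ten; the lower member stays the lower in 52 of 64 pairs that can be ranked; single reaction energies are shifted at least twice as much, 2.5 kcal/mol against 0.4 kcal/mol in the median; the accuracy of either level is not what these counts test. Held against that rule, this pair's difference changes by 0.1 kcal/mol, within the rule's 0.7 kcal/mol; at B3LYP-D3(BJ)/def2-SVP as at B3LYP-D3(BJ)/def2-TZVP, the lower reaction energy belongs to the tert-butoxy member.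

How often such an estimate holds was counted on some computed cases of the class; for further cases it may hold less often.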